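`CC[C:2]#[N+:3][CH-:8]/[CH:6]=[N:1]/C`

An ethyl group sits on C2 and a methyl group on N1, the two atoms that bond in `CC[C:2]#[N+:3][CH-:8]/[CH:6]=[N:1]/C>>CC[c:2]1[n:3][cH:8][cH:6][n:1]1C`. As drawn, from left to right, this step is a ring closure of a C-imidoyl nitrile ylide to an imidazole. The reactant is an open chain in which C2 is triple-bonded to N3, which carries a formal positive charge. N3 is joined to C8, which bears one hydrogen and a formal negative charge. A single bond links C8 to C6, which bears one hydrogen and is double-bonded to N1. The new bond C2-N1 closes a five-membered ring of C2, N3, C8, C6 and N1, the imidazole, which carries no formal charges. In its drawn form, C8-C6 rises to a double bond, C6-N1 drops to a single bond, and C2-N3 drops to a double bond. Every structure stays as optimised in the gas phase; a solvent model changes the energy alone; all barriers rest on electronic energies from B3LYP-D3(BJ)/def2-SVP; every barrier is taken from the reactant at its lowest located minimum. From the gas phase to a conductor-like polarizable continuum model of acetonitrile this step's barrier goes from 2.1 kcal/mol to 3.3 kcal/mol; the shift with the change of medium is +1.2 kcal/mol. With 64 steps of this class counted, the median of the shifts is +0.9 kcal/mol, and +0.4 kcal/mol to +1.3 kcal/mol is the span of eight in ten; this step belongs to those counted and lies within that span. With a further step of the class in view, to get the barrier in the conductor-like model of acetonitrile, add 0.9 kcal/mol to the one in the gas phase; the margin on that is 0.5 kcal/mol, the span's greatest distance from the median; no error of a continuum model is in that margin, only the spread of the shift; more than half of the median shift is margin here (0.5 kcal/mol of 0.9 kcal/mol): the direction carries to a further step, the size much less so. Worked through for this step, 2.1 kcal/mol plus 0.9 kcal/mol equals 3.0 kcal/mol, and the calculation in the conductor-like model of acetonitrile has 3.3 kcal/mol, so that 0.3 kcal/mol lies between the two, inside the margin; the barrier in the gas phase, left as it is, lies 1.2 kcal/mol from the value computed in the conductor-like model of acetonitrile.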